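Copper keeps its chelating diphosphine on both sides of the step. The ester, the amide, the aromatic sulfur ring and the saturated nitrogen ring also come through unchanged. Only the alkene end of the chain takes part. Here is the step: `[CuH:1]<-1<-2(<-[P](C)(CCC[P]1(C)C)C)<-[CH2:2]=[CH:3]2COC(c1c(NC(=O)[C@@H]2CCCN2)scc1)=O>>[Cu:1]<-1([CH2:2][CH2:3]COC(c2c(scc2)NC(=O)[C@H]2NCCC2)=O)<-[P](C)(CCC[P]1(C)C)C`. I read the drawing before I touch any figure. Arrows in the drawing mark atoms through which ligands lend electrons to the metal, and arrows from neighbouring carbons stand together for one side-on hold. At the start Cu1 bears bis(dimethylphosphino)propane. Besides the phosphorus atoms, Cu1 holds H1 and the alkene C2-C3. C3 carries the chain that leads to the ester oxygen. On the product side the copper carries a saturated carbon chain that ends at the ester. As drawn, the step is an insertion of an alkene into a copper-hydrogen bond that leaves copper on the end carbon. In the drawing C3-H1 forms, and Cu1-H1 and Cu1-C3 break. Both energies and geometries rest on OrbMol v2, which is a neural network potential; it was trained to reproduce ωB97M-V/def2-TZVPD, and geometries and energies carry a correction from a small network, which learned at that level from related steps but from none that leave copper on the end carbon. Now the drawing leaves me with questions. Which end of the alkene takes H1? The drawing fixed the direction of addition, the calculation did not choose it, and the direction that puts Cu1 on C3 is not part of this account. Does the hydride reach for the ester or the amide carbonyl before it meets the alkene? Whether the hydride would take another group of the molecule first was not examined. What spin state does the copper complex hold? All three points were calculated as singlets. With those settled, I walk the path. I begin on the metal. Cu1-H1 is 1.60 Å in the first minimum and 1.61 Å in the transition state. Cu1-C3 moves from 2.19 Å in the first minimum to 2.11 Å in the transition structure. Now I look at the incoming hydrogen. At the transition state C3-H1 comes to 1.65 Å. The alkene itself comes next. In the first minimum C3-C2 is 1.36 Å, at the saddle point 1.42 Å. I move on to the last point of the path. Bond lengths at the end are left out, as too few were checked. Now I turn to the energies. The scale is gas-phase electronic energy, from the starting form. I climb a 10.3 kcal/mol barrier to reach the top. The path began from one initial conformer. Then I walk on past the top. The second minimum sits 14.4 kcal/mol below the first. The product side faces a barrier that comes to 24.7 kcal/mol for the way back. I add a last caution to my notes. Zero-point energy is left out of the electronic energies, while a hydrogen moves in this step. Just this step of the cycle was calculated.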